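Both paths start from the same two molecules: the diene `C[c:9]1o[c:1](C)[cH:4][cH:2]1` and the dienophile `CC(=O)OC[CH:5]=[O:7]`. In the diene, C9 and C1 each carry a methyl group and flank the ring oxygen, while C2 and C4 each carry a hydrogen. The dienophile is an aldehyde, with an acetoxymethyl group on its carbonyl carbon C5.

What do the two paths have in common as drawn? Each runs as `C[c:9]1o[c:1](C)[cH:4][cH:2]1.CC(=O)OC[CH:5]=[O:7]>>CC(=O)OC[C@@H:5]1[C@:9]2(C)O[C@@:1](C)([CH:4]=[CH:2]2)[O:7]1`, with the configuration at C5 left aside. Two bonds form, C9-C5 and C1-O7, and the dienophile's carbon and oxygen end up bridging the two methyl-bearing carbons of the diene. C5-O7 drops to a single bond. C9-C2 and C4-C1 each drop to a single bond, and C2-C4 rises to a double bond. On both paths the reacting atoms form a ring of six atoms at the transition state.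

Where, then, is the fork? The connections are identical on the two sides, and the products differ in their configuration at C5. The exo path leads to `CC(=O)OC[C@H]1O[C@]2(C)C=C[C@@]1(C)O2` and the endo path to `CC(=O)OC[C@@H]1O[C@]2(C)C=C[C@@]1(C)O2`. Both names refer to the acetoxymethyl group. Two matters are open: how does each path reach its transition state, and how high is each barrier?

The two new bonds need a common measure before they can be set side by side: the charges are IAO charges and the bond orders are of Wiberg's kind, in the IAO basis, at B3LYP-D3(BJ)/def2-SVP. Which new bond has come further on the exo path? In the calculation, C9-C5 is further along than C1-O7 at the exo transition state. And on the endo path? Here the optimised structure gives the same answer: at the endo transition state, C1-O7 is less advanced than C9-C5.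

Where along its path does each saddle point stand? The transition state is central in both paths.

With both transition states placed, the energies can come in, and unless something else is named, an energy here is an electronic energy at ωB97M-V/def2-TZVP on geometries from B3LYP-D3(BJ)/def2-SVP in the gas phase and a barrier is counted from the separated molecules. How high are the two barriers, measured from the shared starting molecules? From the endo path to the exo path the barrier in electronic energy above the separated molecules at ωB97M-V/def2-TZVP//B3LYP-D3(BJ)/def2-SVP in the gas phase goes up by 2.4 kcal/mol, from 19.6 kcal/mol to 22.0 kcal/mol. That gives the verdict of the calculation: the endo path is favoured over the exo path, of the paths computed.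

Do the two products differ in energy? The computed answer is that the reaction energy in electronic energy between the separate, relaxed molecules of the two sides at ωB97M-V/def2-TZVP//B3LYP-D3(BJ)/def2-SVP in the gas phase on the endo path, -2.8 kcal/mol, and that on the exo path, -1.9 kcal/mol, are about the same.

What about the two transition states themselves, their bond changes and their charges? For these, the two paths are about the same in the mean share of their change in bond order that the two forming bonds have made, the charge on C9, the charge on C1, the charge on C5, the charge on O7 and the synchronicity, all at the transition state.

One question remains: how do the two barriers look with the method that produced the geometries?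

The barrier in electronic energy above the separated molecules at B3LYP-D3(BJ)/def2-SVP in the gas phase on the endo path, 18.5 kcal/mol, is lower than that on the exo path, 20.7 kcal/mol.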